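`CC/[CH:7]=[N+:6](/C)[CH2-:3].c1coc([C:2]#[CH:9])n1`

What happens to this cycloaddition when the ethyl group on C7 is replaced by an acetyl group?

Let us begin with the drawing. The ethyl member runs `CC/[CH:7]=[N+:6](/C)[CH2-:3].c1coc([C:2]#[CH:9])n1>>CC[C@@H:7]1[N:6](C)[CH2:3][C:2](c2ncco2)=[CH:9]1`, and the acetyl member has the ylide `[CH2-:3]/[N+:6](C)=[CH:7]\[C:4](C)=[O:1]` in place of `[CH2-:3]/[N+:6](C)=[CH:7]\CC`. Both ylides have N6 between C3 and C7, and the alkyne `[CH:9]#[C:2]c1ncco1` carries an oxazole ring on C2. C7-C9 and C3-C2 form, so a five-membered ring closes through C3, N6, C7, C9 and C2. The group that is changed stands directly on C7, an atom that gains a bond.

What could be said from the structures alone? The forecaster reasoned that an ethyl group on C7 would do nothing to spread the negative charge of the ylide. The forecaster expected a high-lying filled orbital in that ylide and easy access to the transition state. An acetyl group on C7 would spread the charge onto O1 and would pull the filled orbital down. The forecaster thought that this would weaken the match with the alkyne. The forecaster concluded that the acetyl member would have the higher barrier. It also guessed how wide the gap between the two barriers would be.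

Unless something else is named, an energy here is an electronic energy at ωB97M-V/def2-TZVP on geometries from B3LYP-D3(BJ)/def2-SVP in the gas phase and a barrier is counted from the separated molecules. The blind forecast that the ethyl member would have the lower barrier holds: the barrier in electronic energy above the separated molecules at ωB97M-V/def2-TZVP//B3LYP-D3(BJ)/def2-SVP in the gas phase for the acetyl member, 3.5 kcal/mol, is higher than that for the ethyl member, -2.0 kcal/mol. As for the width of that gap, the blind forecast of 4.0 kcal/mol for the gap by which the ethyl member would lie below the other, both barriers taken in electronic energy above the separated molecules at ωB97M-V/def2-TZVP//B3LYP-D3(BJ)/def2-SVP in the gas phase, came out 1.5 kcal/mol too small, which counts as a hit. For the change of group itself, the barrier in electronic energy above the separated molecules at ωB97M-V/def2-TZVP//B3LYP-D3(BJ)/def2-SVP in the gas phase of the ethyl member lies 5.5 kcal/mol below that of the acetyl member.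

Now let us look inside each transition state. Bond orders are Wiberg bond orders in the IAO basis, at B3LYP-D3(BJ)/def2-SVP. The transition state is early in both members.

Take the bond at C7, the atom that bears the group: that is C7-C9. The share of its change in bond order that C7-C9 has made at the transition state of the ethyl member, 19%, is smaller than that at the transition state of the acetyl member, 25%. Next comes C3-C2, at the other carbon end of the ylide. The share of its change in bond order that C3-C2 has made at the transition state of the acetyl member, 22%, is larger than that at the transition state of the ethyl member, 11%. Within the acetyl member, at the transition state of the acetyl member, C7-C9 and C3-C2 are about equally far along.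

How do the two forming bonds stand on average? The mean share of their change in bond order that the two forming bonds have made at the transition state of the ethyl member, 15%, is smaller than that at the transition state of the acetyl member, 24%. And how evenly do they change? The synchronicity at the transition state of the acetyl member, 0.94, is larger than that at the transition state of the ethyl member, 0.74.

Where does the step end? The ethyl member gives `CC[C@H]1C=C(c2ncco2)CN1C`, and the acetyl member gives `CC(=O)[C@H]1C=C(c2ncco2)CN1C`. The reaction energy in electronic energy between the separate, relaxed molecules of the two sides at ωB97M-V/def2-TZVP//B3LYP-D3(BJ)/def2-SVP in the gas phase for the ethyl member, -91.7 kcal/mol, is lower than that for the acetyl member, -77.4 kcal/mol.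

Beside the barriers already named stands a second pair: the barrier in electronic energy above the separated molecules at B3LYP-D3(BJ)/def2-SVP in the gas phase for the acetyl member, 0.6 kcal/mol, is higher than that for the ethyl member, -5.7 kcal/mol.

Does the barrier go with the share of its change in bond order that C3-C2 has made at the transition state?

In this pair the lower barrier in electronic energy above the separated molecules at ωB97M-V/def2-TZVP//B3LYP-D3(BJ)/def2-SVP in the gas phase goes with the smaller share of its change in bond order that C3-C2 has made at the transition state.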